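How high is the barrier when this nitrogen chain adds to the alkyne, and what does the top of the climb look like?

Let us begin with what the forecaster could see, and what it could not. It had the two structures, the bonds that change, the level and the medium. It had no number from the calculation. Here is the reaction it looked at: `C/[N:9]=[N+:1](\C)[N-:6]C(=O)C(F)(F)F.CCOC(=O)[C:7]#[CH:5]>>CCOC(=O)[C:7]1=[CH:5][N:9](C)[N:1](C)[N:6]1C(=O)C(F)(F)F`. The step drawn here, read from left to right, is a 1,3-dipolar cycloaddition of an azimine to an alkyne. Partner A is `C/[N:9]=[N+:1](\C)[N-:6]C(=O)C(F)(F)F`, which bears N1, N6 and N9, and partner B is `[CH:5]#[C:7]C(=O)OCC`, which bears C5 and C7.

Read the drawing slowly with me. Partner A is a chain of three nitrogens. N1 stands in the middle, with a methyl group and a formal positive charge. N9 at one end has a methyl group and a double bond to N1. N6 at the other end has a formal negative charge and a trifluoroacetyl group. Partner B has a triple bond between C5 and C7. C5 carries a hydrogen, and C7 carries the ethyl ester group. Two bonds form, N9-C5 and N6-C7, and the product holds a ring of five atoms: N9, N1, N6, C7 and C5.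

What can be reasoned from the drawing alone? The forecaster reasoned that N9 with its methyl group would be the more nucleophilic end of the chain. It reasoned that the trifluoroacetyl group would drain the lone pair density at N6. It expected the ester group on C7 to make C5 the more electrophilic carbon. The forecaster expected N9-C5 to be the shorter of the two forming bonds and N6-C7 the longer one. On the energy, the forecaster thought the chain reactive and the alkyne strongly activated by its ester. It argued that the trifluoroacetyl group would moderate the chain somewhat. The forecaster expected a strongly exothermic step, and it reasoned that the transition state should come early on the path. It expected a low barrier.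

Now let us turn to the calculation, one question at a time. Take the path itself: the path runs in one stage.

Next comes the geometry at the top. The optimised structure has N9-C5 at 1.99 Å at the transition state. The forecast of 2.15 Å for N9-C5 is 0.16 Å longer than the calculated value. The other new bond comes in with N6-C7 at 2.32 Å. The forecast of 2.45 Å for N6-C7 is 0.13 Å longer than the calculated value and counts as a hit. At the other end of the path the ring has N9-C5 at 1.39 Å at the product end of the path and N6-C7 at 1.44 Å.

Lengths alone give a rough feel, so we add a second measure. Here charges are IAO charges and bond orders are Wiberg bond orders in the IAO basis, at B3LYP-D3(BJ)/def2-SVP. The two new bonds carry a bond order of 0.41 for N9-C5 at the transition state and a bond order of 0.23 for N6-C7. At the same point the bonds that the partners brought with them carry a bond order of 2.43 for C5-C7, a bond order of 1.32 for N9-N1 and a bond order of 1.27 for N1-N6.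

Bond orders also allow a percentage scale, running from the reactant value to the product value. N9-C5 stands at 35% of its change in bond order, and N6-C7 stands at 23% of its change in bond order. On average the two forming bonds stand at 29% of their change in bond order. As for the place on the path, the blind forecast that the transition state would be early holds: the saddle point is early.

How much charge has crossed between the partners at that point? Partner A has given up 0.05 e of charge at the transition state, and partner B has taken up 0.05 e of charge at the transition state. The orbitals belong to the same question. For the first molecule the calculation has the HOMO of partner A at -7.0 eV at B3LYP-D3(BJ)/def2-SVP and the LUMO of partner A at -2.3 eV at B3LYP-D3(BJ)/def2-SVP. The second molecule comes in with the HOMO of partner B at -7.8 eV at B3LYP-D3(BJ)/def2-SVP and the LUMO of partner B at -1.4 eV at B3LYP-D3(BJ)/def2-SVP. Across the two partners, the gap from the HOMO of partner A to the LUMO of partner B at B3LYP-D3(BJ)/def2-SVP, 5.6 eV, and the gap from the HOMO of partner B to the LUMO of partner A at B3LYP-D3(BJ)/def2-SVP, 5.5 eV, are about the same.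

Now the energies. Barriers are counted from the separated molecules; unless something else is named they are given in electronic energy, in the gas phase, at ωB97M-V/def2-TZVP//B3LYP-D3(BJ)/def2-SVP. For the whole step the calculation gives a reaction energy of -66.6 kcal/mol in electronic energy between the separate, relaxed molecules of the two sides at ωB97M-V/def2-TZVP//B3LYP-D3(BJ)/def2-SVP in the gas phase.

Each partner pays a price to take its shape at the top of the climb. The electronic distortion energy of partner A at B3LYP-D3(BJ)/def2-SVP in the gas phase, 10.1 kcal/mol, and that of partner B, 9.5 kcal/mol, are about the same. Against that cost stands an electronic interaction energy of -16.7 kcal/mol between the two distorted partners at the transition state at B3LYP-D3(BJ)/def2-SVP in the gas phase.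

Two barriers remain to be set side by side. The first is a barrier of 2.8 kcal/mol in electronic energy above the separated molecules at B3LYP-D3(BJ)/def2-SVP in the gas phase. The second, the one your question asks about, is a barrier of 9.5 kcal/mol in electronic energy above the separated molecules at ωB97M-V/def2-TZVP//B3LYP-D3(BJ)/def2-SVP in the gas phase. The blind forecast of 13.0 kcal/mol for the barrier in electronic energy above the separated molecules at ωB97M-V/def2-TZVP//B3LYP-D3(BJ)/def2-SVP in the gas phase lies 3.5 kcal/mol over the calculated value.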